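Let us read the groups off the step as drawn: `CC/[CH:9]=[N+:2](/C)[O-:4].C1CC1[C:6]#[CH:1]>>CC[C@H:9]1[N:2](C)[O:4][C:6](C2CC2)=[CH:1]1`. On the left, C9 carries an ethyl group and one hydrogen, and it is double-bonded to N2. N2 carries a methyl group and the formal positive charge, and its other neighbour, O4, carries the formal negative charge. In the second molecule, C6 and C1 are joined by a triple bond; C6 carries a cyclopropyl group and C1 carries a hydrogen.

As drawn, from left to right, this step is a 1,3-dipolar cycloaddition of a nitrone to an alkyne.

Now the bonds. On the right we find a ring of five atoms: C9, N2, O4, C6 and C1. Two bonds form, C9-C1 and O4-C6. C9-N2 drops to a single bond. C1-C6 is a double bond in the product, with the cyclopropyl group on C6 and the hydrogen on C1. The right side carries no formal charges.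

All of that comes from the drawing. What the drawing leaves open is a number. How high is the barrier at this saddle point? And what do the same geometries give at other levels of theory?

To fix our terms, what follows is electronic energy at ωB97M-V/def2-TZVP on geometries from B3LYP-D3(BJ)/def2-SVP in the gas phase, with each barrier counted from the separated molecules, wherever nothing else is named. For this step the calculation finds a 14.1 kcal/mol barrier at ωB97M-V/def2-TZVP//B3LYP-D3(BJ)/def2-SVP in the gas phase, in electronic energy, above the separated molecules.

Now we keep the structures and vary the level of theory alone. With the saddle point and the minima on both sides kept as optimised at B3LYP-D3(BJ)/def2-SVP, the barrier in electronic energy above the separated molecules in the gas phase comes to 9.4 kcal/mol at B3LYP-D3(BJ)/def2-SVP, 11.2 kcal/mol at M06-2X/6-31G(d), 15.8 kcal/mol at M06-2X/def2-TZVP, 12.0 kcal/mol at ωB97X-D/def2-SVP and 14.1 kcal/mol at ωB97M-V/def2-TZVP.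

Let us take the level that produced the geometries as our reference and write three of these numbers on the board as shifts. From B3LYP-D3(BJ)/def2-SVP to M06-2X/6-31G(d)//B3LYP-D3(BJ)/def2-SVP the barrier, counted from the separated molecules, rises by 1.8 kcal/mol; both barriers are in electronic energy in the gas phase. We stay on the same structures for the second line. From B3LYP-D3(BJ)/def2-SVP to M06-2X/def2-TZVP//B3LYP-D3(BJ)/def2-SVP the barrier, counted from the separated molecules, rises by 6.4 kcal/mol; both barriers are in electronic energy in the gas phase. The third line has the same reference. From B3LYP-D3(BJ)/def2-SVP to ωB97X-D/def2-SVP//B3LYP-D3(BJ)/def2-SVP the barrier, counted from the separated molecules, rises by 2.6 kcal/mol; both barriers are in electronic energy in the gas phase.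

Last, we follow the step to its end, the ring on the right of the board. The path shows a -41.3 kcal/mol reaction energy at B3LYP-D3(BJ)/def2-SVP in the gas phase, in electronic energy, between the minima at the two ends of the path. The step has a -44.6 kcal/mol reaction energy at ωB97M-V/def2-TZVP//B3LYP-D3(BJ)/def2-SVP in the gas phase, in electronic energy, between the minima at the two ends of the path.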